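How high is the barrier to this turn? Take the drawing first, and you can reason it out for yourself.

`c1(OC)cc[c:4]([cH:7]c1)-[c:2]1[c:9]([n:6]c[nH:1]1)-[c:8]1[c:11]([Cl:5])ccc[cH:10]1`

Find C9 in the five-membered ring and follow its bond to C8 in the chlorophenyl ring: C9-C8 is the moving part, and the methoxyphenyl ring hangs on C2 in the same five-membered ring. The step is the passage of two joined aromatic rings through a common plane. Next to the axis, C2 bears an aryl ring, N6 is bare, C11 bears a chlorine and C10 bears a hydrogen. A neural network potential named OrbMol v2 yielded both geometries and energies. Before you see its results, follow how a forecaster, given only this drawing, thought the problem through.

The forecaster began with the starting form, where the chlorine and the aryl group on C2 both opposed a flat arrangement and conjugation between the rings favoured it only weakly. The ring was therefore judged strongly twisted, although the wide exterior angles of a five-membered ring kept it short of a full right angle. In the flat form, the chlorine on C11 was pictured beside N6, with little crowding but with its lone pairs repelling the lone pair on the nitrogen. On the other edge, H10 on C10 pushed toward the methoxyphenyl ring near C4, and that ring was thought able to turn away until H10 met its face instead of a hard edge. Angle opening at C9 and some out-of-plane bending were counted on to absorb further strain, while the electron-rich five-membered ring, donating into the chlorophenyl ring, was taken to return a little energy through regained conjugation. The forecaster settled on a moderate barrier, below that of a true double-ortho clash and well above that of an unhindered biaryl.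

Now turn to the calculation, and take the geometry first. What lines up with what? In the flat form C2 lines up with C10, and N6 with C11. How far does the ring travel? The angle between the two ring planes is about 70° in the form it leaves, 0° in the transition structure and about 65° in the form it reaches. For the twist at the start the guess came to 58°, about 12° too narrow. At the transition state the torsion C2-C9-C8-C11 comes to 180°. Does anything else move? C4-C2 turns as well on the way. Where do the atoms meet along each edge? On the edge where C2 faces C10, the closest contact at the transition state is C4···H10 at 2.32 Å. Where N6 passes C11, N6···Cl5 closes to 2.92 Å in the transition structure. Does the axis itself stretch? C9-C8 keeps the value 1.48 Å from start to end. Whose standard stands behind these values? The potential was built to copy ωB97M-V in def2-TZVPD.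

You have the path, so what does it cost? Gas-phase electronic energy is meant, measured from the starting minimum. The whole turn costs a barrier of 6.3 kcal/mol. One starting conformer underlies the barrier. How did the forecast do? The guess for the barrier, 7.5 kcal/mol, ended up 1.2 kcal/mol too high. Where does the turn end on this scale? The end minus the start comes to 0.1 kcal/mol, and the two count as level. Was every route tried? A second flat form, C2 beside C11, was left out.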